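Let us put both reactions on the board and read them as drawn. The first is `[CH2:9]=[O+:5][O-:3].Fc1cccc([CH:2]=[CH2:6])c1>>Fc1cccc([C@H:2]2[O:3][O:5][CH2:9][CH2:6]2)c1`, and the second is `[CH2:9]=[O+:5][O-:3].CC(C)(C)OC(=O)[CH:2]=[CH2:6]>>CC(C)(C)OC(=O)[C@H:2]1[O:3][O:5][CH2:9][CH2:6]1`. The three-atom partner `[CH2:9]=[O+:5][O-:3]` is identical in both, with a methylene end at C9, a middle oxygen O5 and a terminal oxygen O3. The alkene is monosubstituted in both, with a bare methylene end at C6 and the varied group on C2. In one member that group is 3-fluorophenyl, and in the other it is tert-butoxycarbonyl. Both products carry a five-membered ring with two adjacent oxygens. Reading the labels around that ring, we have C2, O3, O5, C9, C6 and back to C2. So C9-C6 forms and O3-C2 forms, while C9-O5 drops to a single bond and C6-C2 drops to a single bond. The group we change therefore sits directly on C2, an atom that takes on a new bond, and one atom away from C6.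

What would we say from these structures alone? The forecaster reasoned that the aryl ring should stabilize the character developing at C2. It expected the meta fluorine to be only mildly withdrawing and to leave that help intact. For the ester, the forecaster argued that O3 would land on the carbon that mismatches the strongest orbital pairing. The forecaster judged that the ester group would stabilize charge at C2 less well than an aryl ring would. The forecaster concluded that the 3-fluorophenyl member should have the lower barrier, and it guessed a definite gap between the two.

Now the barriers themselves. Energies are given in electronic energy at ωB97M-V/def2-TZVP//B3LYP-D3(BJ)/def2-SVP in the gas phase, unless something else is named, and a barrier is counted from the separated molecules. The blind forecast that the 3-fluorophenyl member would have the lower barrier does not hold: the barrier in electronic energy above the separated molecules at ωB97M-V/def2-TZVP//B3LYP-D3(BJ)/def2-SVP in the gas phase for the 3-fluorophenyl member, -4.8 kcal/mol, is higher than that for the tert-butoxycarbonyl member, -7.2 kcal/mol. On the size of the gap, the blind forecast of 2.0 kcal/mol for the gap by which the 3-fluorophenyl member would lie below the other, both barriers taken in electronic energy above the separated molecules at ωB97M-V/def2-TZVP//B3LYP-D3(BJ)/def2-SVP in the gas phase, came out 4.4 kcal/mol too large. Going from one member to the other, the barrier in electronic energy above the separated molecules at ωB97M-V/def2-TZVP//B3LYP-D3(BJ)/def2-SVP in the gas phase of the 3-fluorophenyl member lies 2.4 kcal/mol above that of the tert-butoxycarbonyl member.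

Now we look inside each transition state. Bond orders are Wiberg bond orders in the IAO basis, at B3LYP-D3(BJ)/def2-SVP. The varied group stands on C2. The bond to ask about next is O3-C2, and then C9-C6 on the neighbouring carbon, along with the mean of the pair. The two members are about the same in the mean share of their change in bond order that the two forming bonds have made, the share of its change in bond order that C9-C6 has made and the share of its change in bond order that O3-C2 has made, all at the transition state. For the position on the path, the transition state is early in both members.

How evenly do the two forming bonds move in each member? The synchronicity at the transition state of the tert-butoxycarbonyl member, 0.85, is larger than that at the transition state of the 3-fluorophenyl member, 0.79. Where does the step end for each member? The reaction energy in electronic energy between the separate, relaxed molecules of the two sides at ωB97M-V/def2-TZVP//B3LYP-D3(BJ)/def2-SVP in the gas phase for the 3-fluorophenyl member, -70.3 kcal/mol, is lower than that for the tert-butoxycarbonyl member, -69.1 kcal/mol. Back at the barriers, the barrier in electronic energy above the separated molecules at B3LYP-D3(BJ)/def2-SVP in the gas phase for the tert-butoxycarbonyl member, -10.8 kcal/mol, is lower than that for the 3-fluorophenyl member, -7.4 kcal/mol.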